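Look at the two partners as drawn, and read the groups off the reacting atoms: `C[C:3](C)=[O+:6][O-:8].CC(=O)OCC[NH2:5]>>CC(=O)OCC[NH:5][C:3](C)(C)[O:6][OH:8]`. In the first partner, C3 carries two methyl groups and a double bond to O6. O6 bears a formal positive charge and is joined to O8, which bears a formal negative charge. And the second partner? N5 is an amine nitrogen with two hydrogens, one of them H5, and a two-carbon chain links it to the oxygen of an acetate ester.

As drawn, from left to right, this step is an addition of an N-H bond across a carbonyl oxide.

What must change? Compare the two sides and you can count it yourself: two bonds form, C3-N5 and O8-H5, and one breaks, N5-H5. C3-O6 drops to a single bond. H5 moves from N5 to O8. The ester group stands the same on both sides. You now have the bonds to follow, and two things to find out as we go: where the transition state lies, and in what order these bonds change.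

Two conventions for what comes. Energies are given in electronic energy at B3LYP-D3(BJ)/def2-SVP in the gas phase and a barrier is counted from the complex of the two partners, unless something else is named. Bond orders are Wiberg bond orders in the IAO basis and charges are IAO charges.

Now walk the path from the reactant end. Keep your eye on C3, N5, O8 and H5. 2% into the stretch of the path in which the bonds change, the electronic energy at B3LYP-D3(BJ)/def2-SVP in the gas phase stands at 5.1 kcal/mol above the complex of the two partners; C3-N5 is 2.36 Å long (bond order 0.14), O8-H5 is 1.98 Å long (0.07), N5-H5 is 1.03 Å long (0.85).

Where does the transition state lie? The transition state lies at 35% of the stretch of the path in which the bonds change. And how high does it stand? The calculation gives a barrier of 6.5 kcal/mol at B3LYP-D3(BJ)/def2-SVP in the gas phase, in electronic energy, above the complex of the two partners. Beside it stands a barrier of 5.9 kcal/mol at ωB97M-V/def2-TZVP//B3LYP-D3(BJ)/def2-SVP in the gas phase, in electronic energy, above the complex of the two partners.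

How far have the bonds changed by that point? The three forming and breaking bonds have made 18% of their change in bond order at the transition state, on average: by that measure (under 40% early, over 60% late) it is early; where it lies on the way, in per cent of the stretch, is another measure. Which has come further there, C3-N5 or O8-H5? At the transition state, C3-N5 is further along than O8-H5. And what about N5-H5? At the transition state, N5-H5 is less advanced than C3-N5, and N5-H5 and O8-H5 are about equally far along at the transition state.

Now take the whole stretch: do the bonds change together or one after the other? Along the path O8-H5 lags behind C3-N5, and along the path C3-N5 changes before N5-H5. Along the path O8-H5 and N5-H5 change together. Where does each bond reach the midpoint of its change? C3-N5 reaches half of its change at 51% of the stretch of the path in which the bonds change, and O8-H5 reaches half of its change at 72% of that stretch. Through all of this, the path runs in one stage.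

Go back to H5 once more, and to O8, its new partner. 75% into the stretch of the path in which the bonds change, the electronic energy at B3LYP-D3(BJ)/def2-SVP in the gas phase stands at 4.7 kcal/mol below the complex of the two partners; C3-N5 is 1.68 Å long (bond order 0.80), O8-H5 is 1.20 Å long (0.52), N5-H5 is 1.36 Å long (0.38).

From the point at 75% of that stretch the energy has 21.7 kcal/mol yet to fall to the minimum at the product end of the path. Next comes a reaction energy of -26.4 kcal/mol at B3LYP-D3(BJ)/def2-SVP in the gas phase, in electronic energy, between the minima at the two ends of the path.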